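`O=[N+]([O-])c1ccc(C[C:6]#[CH:8])cc1.C[S:1][OH:2]`

On the alkyne, C6 carries a methylene group that leads to a benzene ring, and that ring has a nitro group para to the methylene. C8 at the other end of the triple bond carries one hydrogen. In the second molecule, S1 carries a methyl group and O2, and O2 carries H2. Drawn out in full, the step is `O=[N+]([O-])c1ccc(C[C:6]#[CH:8])cc1.C[S:1][OH:2]>>C[S@:1]([C:6](Cc1ccc([N+](=O)[O-])cc1)=[CH2:8])=[O:2]`.

As drawn, from left to right, this step is a syn addition of a sulfenic acid to an alkyne over five centres, giving the vinyl sulfoxide.

Reading the two sides against each other, C8-H2 forms, C6-S1 forms, and O2-H2 breaks. C8-C6 drops to a double bond, and S1-O2 rises to a double bond. In the product, S1 bears the methyl group, O2 and C6, while C8 bears the former H2 and its own hydrogen.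

For a chemist weighing up this addition, the next thing to look at is the energy. The saddle point and the minima on both sides were optimised at B3LYP-D3(BJ)/def2-SVP, and each other level here is a single point on those structures. How high is the barrier at the level of the optimisation? What do the other levels give on the same structures, and how far does each figure sit from the first?

A word on the figures: the setting, unless another is named: electronic energy, B3LYP-D3(BJ)/def2-SVP, the gas phase, with a barrier measured from the separated molecules. For this saddle point, the calculation gives a barrier of 5.1 kcal/mol at B3LYP-D3(BJ)/def2-SVP in the gas phase, in electronic energy, above the separated molecules. A single point on the same structures yields a barrier of 14.6 kcal/mol at B3LYP/def2-SVP//B3LYP-D3(BJ)/def2-SVP in the gas phase, in electronic energy, above the separated molecules. The second single point comes out as a barrier of 2.8 kcal/mol at PBE0-D3(BJ)/def2-SVP//B3LYP-D3(BJ)/def2-SVP in the gas phase, in electronic energy, above the separated molecules.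

And what of the overall change, from the alkyne and the sulfur compound to the vinyl sulfoxide? The optimised minima have a -28.9 kcal/mol reaction energy at B3LYP-D3(BJ)/def2-SVP in the gas phase, in electronic energy, between the separate, relaxed molecules of the two sides. The first single point on those minima yields a -19.6 kcal/mol reaction energy at B3LYP/def2-SVP//B3LYP-D3(BJ)/def2-SVP in the gas phase, in electronic energy, between the separate, relaxed molecules of the two sides. The second gives a -32.6 kcal/mol reaction energy at PBE0-D3(BJ)/def2-SVP//B3LYP-D3(BJ)/def2-SVP in the gas phase, in electronic energy, between the separate, relaxed molecules of the two sides.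

Now back to the barrier, taking each single point in turn against the level of the optimisation. From B3LYP-D3(BJ)/def2-SVP to B3LYP/def2-SVP//B3LYP-D3(BJ)/def2-SVP the barrier, counted from the separated molecules, rises by 9.5 kcal/mol; both barriers are in electronic energy in the gas phase. For the remaining single point, from B3LYP-D3(BJ)/def2-SVP to PBE0-D3(BJ)/def2-SVP//B3LYP-D3(BJ)/def2-SVP the barrier, counted from the separated molecules, falls by 2.3 kcal/mol; both barriers are in electronic energy in the gas phase.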